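I look at what the forecaster looked at: `CC(=O)/[CH:7]=[N+:2](\C)[CH2-:8].CN(C)[CH:9]=[CH2:3]>>CC(=O)[C@@H:7]1[N:2](C)[CH2:8][CH2:3][C@@H:9]1N(C)C`. The forecaster reasoned that the acetyl group should drain charge from C7 and leave C8 as the most carbanion-like end of the ylide, but this is probably mistaken, as the acetyl group stabilises negative charge at C7 and makes C8 the more iminium-like end.

The step drawn here, read from left to right, is a 1,3-dipolar cycloaddition of an azomethine ylide to an alkene. Partner A is `[CH2-:8]/[N+:2](C)=[CH:7]/C(C)=O`, which bears N2, C7 and C8, and partner B is `[CH2:3]=[CH:9]N(C)C`, which bears C3 and C9.

I fix the atoms before anything else. C7 carries the acetyl group. C8 is a bare methylene end with the formal negative charge. N2 stands between them with a methyl group and the formal positive charge. In partner B, C9 bears the dimethylamino group and C3 is the methylene end. Two bonds form: C7-C9 and C8-C3. The C9-C3 and C7-N2 double bonds drop to single bonds. The product is a five-membered ring with one nitrogen in it.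

Now back to the forecaster's reasoning. The forecaster thought that the dimethylamino nitrogen should push electron density onto C3. C3 would then be the nucleophilic end of partner B, and C9 would be the carbon able to carry a developing positive charge. From its probably mistaken premise about C8, the forecaster concluded that the two nucleophilic ends met each other in this pairing, with C8 on C3. On the same premise, the two electron-poorer ends would meet as well, with C7 on C9. It judged this pairing to be the less natural one. It expected a barrier raised by that pairing and by the freedom that two molecules lose on joining.

I move on to the bonds. The forecaster argued that the unstabilised C8 should be the most reactive carbon present. It expected C8-C3 to be the shorter of the two forming bonds at the transition state. C7-C9 should trail it. The forecaster inferred that both bonds would still be long at the transition state. With most of the charge reorganisation still to come, the transition state should lie early on the path to the ring.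

Now the calculation, and the energies come first. The level is ωB97M-V/def2-TZVP//B3LYP-D3(BJ)/def2-SVP in the gas phase, the energies are given in free energy (low modes after Grimme, 1 M) and a barrier is counted from the separated molecules, unless something else is named. The climb comes out as a barrier of 19.4 kcal/mol at ωB97M-V/def2-TZVP//B3LYP-D3(BJ)/def2-SVP in the gas phase, in free energy (low modes after Grimme, 1 M), above the separated molecules. The blind forecast of 22.0 kcal/mol for the barrier in free energy (low modes after Grimme, 1 M) above the separated molecules at ωB97M-V/def2-TZVP//B3LYP-D3(BJ)/def2-SVP in the gas phase came out 2.6 kcal/mol too high. Over the whole step the calculation gives a reaction energy of -37.9 kcal/mol at ωB97M-V/def2-TZVP//B3LYP-D3(BJ)/def2-SVP in the gas phase, in free energy (low modes after Grimme, 1 M), between the separate, relaxed molecules of the two sides.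

I go to the saddle point next and take the bond joining the acetyl carbon to the amino carbon. The optimised structure has a C7-C9 distance of 2.82 Å at the transition state. The forecast of 2.45 Å for C7-C9 came out 0.37 Å too short. Then I take the bond between the methylene ends. Here the saddle point shows a C8-C3 distance of 2.09 Å. The forecast of 2.20 Å for C8-C3 came out 0.11 Å too long, which counts as a hit. I check both against the ring at the end of the path. That ring has a C7-C9 distance of 1.61 Å at the product end of the path and a C8-C3 distance of 1.54 Å.

Next I ask what reaching the saddle point costs each partner. The electronic distortion energy of partner A at B3LYP-D3(BJ)/def2-SVP in the gas phase, 11.0 kcal/mol, is larger than that of partner B, 6.7 kcal/mol. The calculation also finds an electronic interaction energy of -18.1 kcal/mol between the two distorted partners at the transition state at B3LYP-D3(BJ)/def2-SVP in the gas phase.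

Which way do electrons move? I start with the orbitals. The gap from the HOMO of partner B to the LUMO of partner A at B3LYP-D3(BJ)/def2-SVP, 3.8 eV, is smaller than the gap from the HOMO of partner A to the LUMO of partner B at B3LYP-D3(BJ)/def2-SVP, 6.3 eV. Charges come next, and I fix what they mean. Bond orders are Wiberg bond orders in the IAO basis and charges are IAO charges, at B3LYP-D3(BJ)/def2-SVP. Partner A has taken up 0.15 e of charge at the transition state, and partner B has given up 0.15 e of charge at the transition state.

One question stays open: how far have the bonds come? At the saddle point I read C7-C9 with a bond order of 0.16 at the transition state and C8-C3 with a bond order of 0.46. The bonds beside them stand at C9-C3 with a bond order of 1.42 and C8-N2 with a bond order of 1.33. C7-C9 has covered 17% of the way to its product bond order, and C8-C3 has covered 45% of the way to its product bond order. The two forming bonds have made 31% of their change in bond order on average. That leaves the position of the saddle point on the path. The blind forecast that the transition state would be early holds: the transition state is early.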